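Which groups sit on the reacting atoms? Read them off the drawing with me: `C[C@@H:8]1[S:6][CH:5]=[C:9]1c1c(F)c(F)c(F)c(F)c1F>>C/[CH:8]=[C:9](\c1c(F)c(F)c(F)c(F)c1F)[CH:5]=[S:6]`. As drawn, from left to right, this step is a four-electron ring opening of a 2H-thiete. You are looking at a four-membered ring of S6, C5, C9 and C8, and each ring atom tells you something. C8 carries a methyl group and one hydrogen, and the drawing gives it a defined configuration. Next to it, C9 carries a pentafluorophenyl group, whose five fluorines include two on the ring carbons flanking the link to C9. What does C5 bear? One hydrogen, and the ring's double bond joins it to C9. S6 bears nothing beyond its two ring bonds, one to C5 and one to C8. Now, which bond goes? S6-C8 breaks. What changes along the rest of the ring? C9-C8 rises to a double bond. S6-C5 rises to a double bond. C5-C9 drops to a single bond. What do you have at the end? An open chain with two new double bonds joined through C5-C9: S6 is now a terminal sulfur on C5, and C8, with its methyl group, is an alkene carbon on C9. Electronic energies in the gas phase, barriers from the reactant at its lowest located minimum; both levels on geometries from B3LYP-D3(BJ)/def2-SVP. This step's barrier reads 22.7 kcal/mol at B3LYP-D3(BJ)/def2-SVP and 28.2 kcal/mol at ωB97M-V/def2-TZVP, a move by +5.5 kcal/mol. In its class 106 steps are computed alike, median move +6.3 kcal/mol; between +5.5 kcal/mol and +7.8 kcal/mol fall eight of ten moves: this step lies at the lower edge of that span. A next step of this class computed alike: its barrier at B3LYP-D3(BJ)/def2-SVP plus the class's median, give or take 1.5 kcal/mol, is what to expect at ωB97M-V/def2-TZVP: it held in eight of ten or more of these steps. If nothing is added, this step's barrier at B3LYP-D3(BJ)/def2-SVP is 5.5 kcal/mol off the one at ωB97M-V/def2-TZVP; with the median added the sum reads 29.0 kcal/mol and misses by 0.8 kcal/mol: within the allowance. This step is one of the 106 steps counted.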